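How high is the barrier for this step, `c1cc(-c2csc(Nc3cc(C)ccc3)n2)c(cn1)[C:6]#[CH:9].c1(F)ccc(C[N:1]=[N+:7]=[N-:2])cc1>>[n:2]1[c:6]([cH:9][n:1](Cc2ccc(cc2)F)[n:7]1)-c1c(ccnc1)-c1csc(Nc2cc(C)ccc2)n1`, and how long are the forming bonds at the saddle point?

The forecaster thought of one transition state in which both new bonds would form. The forecaster had the drawings, the changing bonds, the method and the questions, and no number. The reaction is a cycloaddition of an azide to a terminal alkyne that gives the 1,4-triazole.

Let us read the partners before going on. The substrate is `s1cc(-c2c([C:6]#[CH:9])cncc2)nc1Nc1cccc(c1)C`: a pyridine ring carries the alkyne on one carbon and a thiazole ring on the carbon next to it, and an amino bridge joins the thiazole to a methylphenyl ring. The fluorobenzyl azide is `[N-:2]=[N+:7]=[N:1]Cc1ccc(F)cc1`. C6 is the alkyne carbon joined to the pyridine ring, and C9 is the terminal alkyne carbon with its hydrogen. N1 carries the fluorobenzyl group, N7 is the central azide nitrogen and N2 is the terminal one. C9-N1 and C6-N2 are the bonds that form. The product carries a new ring of five atoms on the pyridine ring.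

How high should the barrier be? The forecaster reasoned that the main cost would be bending the azide and the alkyne out of linearity. It thought the benzyl group almost innocent electronically, with the fluorine too remote to matter much. It expected the pyridine ring to make the alkyne somewhat electron-poor and to conjugate with the developing charge at C6, which should lower the barrier slightly. The forecaster reasoned that the thiazolyl group should cost little at C6, since the narrow azide terminus would approach this carbon. The forecaster assumed that no zero-point or entropy term would raise the barrier. It argued that dispersion contact between the two large partners would offset part of the distortion cost.

The forecaster expected the bond from N1 to the terminal carbon C9 to be further advanced and the shorter of the forming bonds. It expected C6-N2 to be the longer bond because the substituted carbon C6 would resist bending and the terminal nitrogen N2 would bond later.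

Now to the calculation. Behind the energies and structures stands OrbMol v2, which is a neural network potential. The potential was built to copy ωB97M-V/def2-TZVPD. A small network taught on like steps at the potential's target DFT level corrected geometries and energies alike. The measure is gas-phase electronic energy, from the separated molecules.

The step as drawn comes with a -81.0 kcal/mol reaction energy between the isolated, relaxed molecules of both sides. For the climb, the computation shows a barrier that comes to 13.1 kcal/mol. The blind guess of 16.0 kcal/mol for the barrier lay 2.9 kcal/mol too high. The barrier is that of a single starting conformer.

Next, the bonds of the two partners. GFN2-xTB supplied the Wiberg bond orders and the charges. Within the alkyne the computed structure has C9-C6 with a bond order of 2.52 in the transition state. The azide shows N1-N7 with a bond order of 1.46 and N7-N2 with a bond order of 2.09. The forming bonds carry C9-N1 with a bond order of 0.28 and C6-N2 with a bond order of 0.24.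

For the new ring as finished, the computation returns a C9-N1 length of 1.35 Å at the path's product end and C6-N2 at 1.36 Å in the path's last minimum.

That leaves the lengths you asked about. The first new bond appears as C9-N1 at 2.09 Å at the saddle point. The forecast of 2.03 Å for C9-N1 came out 0.06 Å too short. The other new bond appears as C6-N2 at 2.19 Å in the transition state. The forecast of 2.25 Å for C6-N2 turned out 0.06 Å too long.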